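`CCC/[C:6](C)=[S+:2]/[O-:9].CC(C)[C:1]#[CH:5]>>CCC[C@@:6]1(C)[S:2][O:9][CH:5]=[C:1]1C(C)C`

`CCC/[C:6](C)=[S+:2]/[O-:9].c1coc([C:1]#[CH:5])c1>>CCC[C@@:6]1(C)[S:2][O:9][CH:5]=[C:1]1c1ccco1`

Read from left to right, both reactions drawn here are of one class: each is a 1,3-dipolar cycloaddition of a sulfine (a thiocarbonyl oxide) to an alkyne.

The isopropyl member and the 2-furyl member differ at one position, the group on C1. In the isopropyl member that group is joined to C1 through its central carbon, which carries two methyl groups. In the 2-furyl member it is a furan ring, five atoms of which four are carbon and one oxygen, joined to C1 through the ring carbon next to that oxygen. The sulfine partner is common to both members: C6 carries a methyl and a propyl group and is double-bonded to S2, which bears the positive formal charge and is bonded to O9, the bearer of the negative one. The alkyne is terminal, with its triple bond between C1 and C5 and a hydrogen on C5. In both reactions two bonds form, C6-C1 and O9-C5, and no bond breaks as drawn; C6-S2 drops to a single bond and C1-C5 to a double bond. The changed group stands directly on an atom that gains a bond. Each product is a neutral ring of five atoms, C6, S2, O9, C5 and C1, with a stereocentre at C6.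

One set of geometries, from B3LYP-D3(BJ)/def2-SVP, serves both kinds of energy, and the harmonic frequencies come from there too; no lower barrier is named where the two lie within 1.0 kcal/mol; both members' barriers are counted from the separated molecules; the numbers compared are barriers at B3LYP-D3(BJ)/def2-SVP in the gas phase; to get the zero-point-corrected energy, the harmonic vibrations' zero-point energy is added to the electronic energy. The isopropyl member comes to a barrier of 15.9 kcal/mol in electronic energy, the 2-furyl member to one of 12.9 kcal/mol; the 2-furyl member's is the lower by 3.0 kcal/mol. The isopropyl member's barrier stands at 17.2 kcal/mol and the 2-furyl member's at 13.7 kcal/mol in the zero-point-corrected energy: the two lie 3.5 kcal/mol apart, and the 2-furyl member has the lower barrier. The change from electronic energy to the zero-point-corrected energy moves the isopropyl member's barrier by +1.3 kcal/mol and the 2-furyl member's by +0.8 kcal/mol: the gap (the 2-furyl member's barrier less the isopropyl member's) goes from -3.0 kcal/mol to -3.5 kcal/mol and so moves by 0.5 kcal/mol. Among 562 counted pairs that 457 reactions of the class form, 1.0 kcal/mol is the median size of a barrier's move and 0.1 kcal/mol that of a gap's; eight of ten gaps move by 0.3 kcal/mol or less; counted over the 276 pairs whose gap is called in electronic energy: the same order in the zero-point-corrected energy in 256, the other order in none, too close to call in 20; this pair is one of those counted. For a further pair of this class, the gap in electronic energy carries over to the zero-point-corrected energy as it is, within 0.3 kcal/mol in eight cases of ten; a barrier by itself moves by 1.0 kcal/mol in the median, at least twice as far as a gap (0.1 kcal/mol); these numbers are on the change of the kind of energy alone, not on how true the harmonic treatment is. With 0.5 kcal/mol, the move of this pair's gap lies beyond the 0.3 kcal/mol that eight of ten keep; and the order stands: the lower barrier is the 2-furyl member's in electronic energy and in the zero-point-corrected energy.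

How often such an estimate holds was counted on some computed cases of the class; for further cases it may hold less often.

The def2-SVP basis is too small for the bonds of oxidised sulfur. B3LYP-D3(BJ)/def2-SVP puts the electronic barriers too low: on the same geometries ωB97M-V/def2-TZVP gives 26.1 kcal/mol for the isopropyl member and 23.6 kcal/mol for the 2-furyl member.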